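`COC(=O)C[C:5]#[N+:3][C-:6](C)[CH:1]=[CH2:8]`

A: The bond to make is C5-C8, in `COC(=O)C[C:5]#[N+:3][C-:6](C)[CH:1]=[CH2:8]>>COC(=O)C[C:5]1=[N:3][C:6](C)=[CH:1][CH2:8]1`. As drawn, no sigma bond has to break outright. C1-C8 drops to a single bond, N3-C5 drops to a double bond, and C6-C1 rises to a double bond.

B: What do those atoms carry?

A: C5 carries the methylene with the ester group, C6 carries the methyl group, and C8 is the open end of the vinyl group. N3 stands between C5 and C6, with a formal plus charge on N3 and a formal minus charge on C6. The product has neither charge, and its ring has five members.

A: The step drawn here, read from left to right, is a 1,5-electrocyclisation of a C-vinyl nitrile ylide.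

B: Then three things are open. How high is the saddle point? Does that number stay put from one kind of energy to the next? And from where does the count start?

A: One convention comes before any number: energies are given in electronic energy at ωB97M-V/def2-TZVP//B3LYP-D3(BJ)/def2-SVP in the gas phase and a barrier is counted from the reactant at its lowest located minimum, unless something else is named. For this ring closure, the calculation gives a barrier that comes to 10.2 kcal/mol above the reactant at its lowest located minimum, in electronic energy at ωB97M-V/def2-TZVP//B3LYP-D3(BJ)/def2-SVP in the gas phase.

B: That is the bare electronic energy. What comes next?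

A: Zero-point energy is the vibrational energy that a molecule keeps even in its lowest state. With that term, the step has a barrier that comes to 9.8 kcal/mol above the reactant at its lowest located minimum, in electronic energy with zero-point energy at ωB97M-V/def2-TZVP//B3LYP-D3(BJ)/def2-SVP in the gas phase.

B: And enthalpy?

A: The step then shows a barrier that comes to 9.2 kcal/mol above the reactant at its lowest located minimum, in enthalpy at ωB97M-V/def2-TZVP//B3LYP-D3(BJ)/def2-SVP in the gas phase.

B: Now free energy, with every mode treated as harmonic.

A: That treatment gives a barrier that comes to 10.5 kcal/mol above the reactant at its lowest located minimum, in free energy (harmonic, 1 atm) at ωB97M-V/def2-TZVP//B3LYP-D3(BJ)/def2-SVP in the gas phase.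

B: What about the low modes?

A: The Grimme treatment gives a barrier that comes to 10.4 kcal/mol above the reactant at its lowest located minimum, in free energy (low modes after Grimme, 1 atm) at ωB97M-V/def2-TZVP//B3LYP-D3(BJ)/def2-SVP in the gas phase.

B: And the standard state?

A: Under the other standard state, the harmonic treatment gives a barrier that comes to 10.5 kcal/mol above the reactant at its lowest located minimum, in free energy (harmonic, 1 M) at ωB97M-V/def2-TZVP//B3LYP-D3(BJ)/def2-SVP in the gas phase. The Grimme treatment there gives a barrier that comes to 10.4 kcal/mol above the reactant at its lowest located minimum, in free energy (low modes after Grimme, 1 M) at ωB97M-V/def2-TZVP//B3LYP-D3(BJ)/def2-SVP in the gas phase.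

B: Each of these starts at the reactant at its lowest located minimum. Where else can a count start?

A: The path has a minimum at its reactant end. From that point, the step has a barrier that comes to 8.5 kcal/mol above the minimum at the reactant end of the path, in electronic energy at ωB97M-V/def2-TZVP//B3LYP-D3(BJ)/def2-SVP in the gas phase.

B: Where does the step lead?

A: The step shows a reaction energy of -45.1 kcal/mol between the minima at the two ends of the path, in electronic energy at B3LYP-D3(BJ)/def2-SVP in the gas phase. It has a reaction energy of -53.3 kcal/mol between the minima at the two ends of the path, in electronic energy at ωB97M-V/def2-TZVP//B3LYP-D3(BJ)/def2-SVP in the gas phase.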